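`C=C[N:4]=[N+:6]=[N-:8].COC[CH:7]=[CH2:3]`

The forecaster thought first of a plain cycloaddition between two partners of which neither should carry a strongly activating group. The forecaster reasoned that the ether oxygen would exert only a mild pull on the double bond. It reasoned that the vinyl group on the azide nitrogen would take a touch of reactivity away. The barrier was therefore expected to be that of an ordinary azide meeting a simple alkene. On the geometry, the forecaster argued that the bond to the unsubstituted end of the alkene should run ahead of the bond to the substituted carbon, so that N4-C3 would be the shorter of the two partial bonds and N8-C7 the longer. The forecaster held that the reaction should release much energy, and that the transition state should therefore come early.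

What has to be known before any of this can be tested? To begin with, who is who: partner A is `C=C[N:4]=[N+:6]=[N-:8]`, which bears N4, N6 and N8, and partner B is `[CH2:3]=[CH:7]COC`, which bears C3 and C7. The drawn structures then say what must happen. N4-C3 forms and N8-C7 forms, and the five reacting atoms close into a ring. The whole change reads `C=C[N:4]=[N+:6]=[N-:8].COC[CH:7]=[CH2:3]>>C=C[N:4]1[N:6]=[N:8][C@H:7](COC)[CH2:3]1`.

Does this happen in one go or with a stop on the way? According to the calculation, the path has a single stage. The saddle point carries a single imaginary frequency of 347i cm-1.

How long are the two partial bonds there? The calculation gives lengths of 2.16 Å for N4-C3 and 2.14 Å for N8-C7 at the transition state. Set side by side, N4-C3 at the transition state, 2.16 Å, and N8-C7, 2.14 Å, are about the same. At the other end one finds N4-C3 measuring 1.46 Å at the product end of the path and N8-C7 measuring 1.49 Å.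

Lengths alone do not tell how much bonding there is, and a convention is needed for that: charges are IAO charges and bond orders are Wiberg bond orders in the IAO basis, at B3LYP-D3(BJ)/def2-SVP. By that count, the bond order of N4-C3 at the transition state, 0.32, and that of N8-C7, 0.35, are about the same. Held against the product, on average the two forming bonds stand at 34% of their change in bond order at the transition state. What of the bonds that were there from the start? The alkene shows C3-C7 with a bond order of 1.55, and the azide shows N4-N6 with a bond order of 1.39 and N6-N8 with a bond order of 2.10.

Does charge pass between the two molecules? In the calculation, partner A has taken up 0.07 e of charge at the transition state. The orbital energies can be asked about the direction as well: the gap from the HOMO of partner A to the LUMO of partner B at B3LYP-D3(BJ)/def2-SVP, 6.6 eV, is larger than the gap from the HOMO of partner B to the LUMO of partner A at B3LYP-D3(BJ)/def2-SVP, 5.9 eV.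

Now the energies, and again a convention has to be fixed before a number means anything: unless something else is named, an energy here is an electronic energy with zero-point energy at ωB97M-V/def2-TZVP on geometries from B3LYP-D3(BJ)/def2-SVP in the gas phase, and a barrier is counted from the separated molecules. How high is the climb? The calculation gives a barrier of 21.3 kcal/mol in electronic energy with zero-point energy above the separated molecules at ωB97M-V/def2-TZVP//B3LYP-D3(BJ)/def2-SVP in the gas phase. A sceptic asks next how much hangs on the method, and the answer is that on this one geometry the barrier in electronic energy with zero-point energy above the separated molecules in the gas phase comes to 14.8 kcal/mol at B3LYP-D3(BJ)/def2-SVP, 17.6 kcal/mol at PBE0-D3(BJ)/def2-TZVP, 18.0 kcal/mol at ωB97M-V/def2-SVP, 22.7 kcal/mol at ωB97X-D/def2-TZVP and 21.3 kcal/mol at ωB97M-V/def2-TZVP. Where does the cost arise? The decomposition says that the 21.0 kcal/mol of electronic energy to distort partner A, the 6.7 kcal/mol of electronic energy to distort partner B and the electronic interaction energy of -14.2 kcal/mol between them add up to the barrier of 13.5 kcal/mol in electronic energy above the separated molecules at B3LYP-D3(BJ)/def2-SVP in the gas phase. Between the two molecules, the electronic distortion energy of partner B at B3LYP-D3(BJ)/def2-SVP in the gas phase, 6.7 kcal/mol, is smaller than that of partner A, 21.0 kcal/mol. Would a surrounding medium alter the height? In the calculation, going from the gas phase to a conductor-like polarizable continuum model of acetonitrile at B3LYP-D3(BJ)/def2-SVP, in electronic energy, moves the barrier by 0.9 kcal/mol, which counts as about the same. And what lies beyond the saddle point? The product side shows a reaction energy of -30.7 kcal/mol in electronic energy with zero-point energy between the separate, relaxed molecules of the two sides at ωB97M-V/def2-TZVP//B3LYP-D3(BJ)/def2-SVP in the gas phase.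

That leaves the guesses, one at a time. On the height: the blind forecast of 21.0 kcal/mol for the barrier in electronic energy with zero-point energy above the separated molecules at ωB97M-V/def2-TZVP//B3LYP-D3(BJ)/def2-SVP in the gas phase came out 0.3 kcal/mol too low, which counts as a hit. On the bond at the unsubstituted carbon: the blind forecast of 2.15 Å for N4-C3 at the transition state came out 0.01 Å too short, which counts as a hit. On the bond at the substituted carbon: the forecast of 2.30 Å for N8-C7 came out 0.16 Å too long. On the place of the saddle point along the path: the blind forecast that the transition state would be early holds: the saddle point is early.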